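`Br[C:7]#[N+:8][O-:4].CS[CH:9]=[CH2:3]`

Five atoms carry the whole change: C7, N8 and O4 of `[O-][N+]#CBr`, and C9 and C3 of `C=CSC`. At the saddle point these reacting atoms form a ring of five atoms.

What can be read off the drawn structures? In `Br[C:7]#[N+:8][O-:4]` the bromine stands on C7, which is joined by a triple bond to N8, and N8 bears O4. In `CS[CH:9]=[CH2:3]` the methylthio group stands on C9, and C3 is the methylene end. Two bonds form: C7-C9 is a new bond, and O4-C3 is a new bond. C9-C3 drops to a single bond, and C7-N8 drops to a double bond. The product is `CS[C@H:9]1[C:7](Br)=[N:8][O:4][CH2:3]1`, in which the carbon with the methylthio group is the neighbour of the carbon with the bromine.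

Where do the geometries come from? The saddle point and the minima on both sides were optimised at B3LYP-D3(BJ)/def2-SVP in the gas phase. Every other level named below is a single point on those structures.

Which convention do the energies keep? Here what follows is electronic energy at B3LYP-D3(BJ)/def2-SVP in the gas phase wherever nothing else is named, with each barrier counted from the separated molecules.

How high is the barrier at the geometry's own level? The climb to the saddle point is a barrier in electronic energy above the separated molecules at B3LYP-D3(BJ)/def2-SVP in the gas phase that comes to 8.0 kcal/mol.

What is the barrier when the dispersion term is left away? The single points then give a barrier in electronic energy above the separated molecules at B3LYP/def2-SVP//B3LYP-D3(BJ)/def2-SVP in the gas phase that comes to 15.4 kcal/mol. As for the term itself, at B3LYP-D3(BJ)/def2-SVP, in electronic energy, the D3(BJ) dispersion term lowers the barrier, counted from the separated molecules, by 7.5 kcal/mol.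

What do the remaining three levels give for the same climb? One finds a barrier in electronic energy above the separated molecules at B3LYP-D3(BJ)/def2-TZVP//B3LYP-D3(BJ)/def2-SVP in the gas phase that comes to 10.0 kcal/mol. Next comes a barrier in electronic energy above the separated molecules at M06-2X/def2-TZVP//B3LYP-D3(BJ)/def2-SVP in the gas phase that comes to 16.4 kcal/mol. The third of them yields a barrier in electronic energy above the separated molecules at ωB97M-V/def2-TZVP//B3LYP-D3(BJ)/def2-SVP in the gas phase that comes to 13.2 kcal/mol.

What lies on the product side? For ring closure the geometry's own level has a reaction energy in electronic energy between the separate, relaxed molecules of the two sides at B3LYP-D3(BJ)/def2-SVP in the gas phase that comes to -49.1 kcal/mol. Leaving the dispersion term away gives a reaction energy in electronic energy between the separate, relaxed molecules of the two sides at B3LYP/def2-SVP//B3LYP-D3(BJ)/def2-SVP in the gas phase that comes to -41.6 kcal/mol. The three others, in the order used above, start with a reaction energy in electronic energy between the separate, relaxed molecules of the two sides at B3LYP-D3(BJ)/def2-TZVP//B3LYP-D3(BJ)/def2-SVP in the gas phase that comes to -45.4 kcal/mol. Then comes a reaction energy in electronic energy between the separate, relaxed molecules of the two sides at M06-2X/def2-TZVP//B3LYP-D3(BJ)/def2-SVP in the gas phase that comes to -51.7 kcal/mol. The list closes with a reaction energy in electronic energy between the separate, relaxed molecules of the two sides at ωB97M-V/def2-TZVP//B3LYP-D3(BJ)/def2-SVP in the gas phase that comes to -55.5 kcal/mol.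

How does each barrier stand against that of the geometry's own level? In electronic energy in the gas phase, the change from B3LYP-D3(BJ)/def2-SVP to B3LYP-D3(BJ)/def2-TZVP//B3LYP-D3(BJ)/def2-SVP raises the barrier, counted from the separated molecules, by 2.1 kcal/mol. In electronic energy in the gas phase, the change from B3LYP-D3(BJ)/def2-SVP to M06-2X/def2-TZVP//B3LYP-D3(BJ)/def2-SVP raises the barrier, counted from the separated molecules, by 8.4 kcal/mol. In electronic energy in the gas phase, the change from B3LYP-D3(BJ)/def2-SVP to ωB97M-V/def2-TZVP//B3LYP-D3(BJ)/def2-SVP raises the barrier, counted from the separated molecules, by 5.2 kcal/mol.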